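The hydroxymethyl member: `C/[N+:1]([CH2-:6])=[CH:2]\C.C[C:3]#[C:5]CO>>C[N:1]1[CH2:6][C:5](CO)=[C:3](C)[C@H:2]1C`. The ethyl member: `C/[N+:1]([CH2-:6])=[CH:2]\C.CC[C:5]#[C:3]C>>CC[C:5]1=[C:3](C)[C@H:2](C)[N:1](C)[CH2:6]1`. The two reactions shown share their class: either one, taken from left to right as drawn, is a 1,3-dipolar cycloaddition of an azomethine ylide to an alkyne.

One group separates the two reactions: the substituent on C5 is hydroxymethyl in the hydroxymethyl member and ethyl in the ethyl member. On the left-hand side of each reaction stand two separate molecules. One is the same azomethine ylide in both members, with C2 and C6 each bonded to N1, a double bond at C2-N1, a formal positive charge on N1 and a formal negative charge on C6. The other is an alkyne, with a triple bond at C3-C5 and a methyl group on C3. On the right-hand side of each stands one neutral molecule with a five-membered ring of N1, C2, C3, C5 and C6. Two new bonds close this ring: C2-C3 forms and C6-C5 forms. No two atoms bonded on the left-hand side are unbonded on the right-hand side. C2-N1 drops to a single bond, C3-C5 drops to a double bond, and the formal charges on N1 and C6 are gone. The changed group sits directly on C5, an atom whose bonds change: on the left-hand side at one end of the triple bond, on the right-hand side on a ring carbon of the double bond.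

For both members the reaction energy is taken between the separate, relaxed molecules of the two sides, right-hand side less left-hand side; lower means further towards the negative; at 1.0 kcal/mol or less apart, two reaction energies are too close to call; only the level changes; the reaction energies stay electronic and in the gas phase; reactants and products keep the structures optimised at B3LYP-D3(BJ)/def2-SVP, at whichever level their energy is computed. Taken at B3LYP-D3(BJ)/def2-SVP, the reaction energy is -88.6 kcal/mol in the hydroxymethyl member's case and -86.3 kcal/mol in the ethyl member's: the hydroxymethyl member is lower in reaction energy by 2.3 kcal/mol. The hydroxymethyl member's reaction energy at B3LYP-D3(BJ)/def2-TZVP amounts to -81.3 kcal/mol, the ethyl member's to -79.3 kcal/mol: the hydroxymethyl member is lower in reaction energy by 2.0 kcal/mol. Run the ethyl member's reaction forwards and the hydroxymethyl member's backwards, on paper: the energy of that exchange is the ethyl member's reaction energy less the hydroxymethyl member's. On going from B3LYP-D3(BJ)/def2-SVP to B3LYP-D3(BJ)/def2-TZVP the reaction energy of the hydroxymethyl member shifts by +7.3 kcal/mol, the one of the ethyl member by +7.0 kcal/mol: the difference goes from +2.3 kcal/mol to +2.0 kcal/mol, a change of 0.3 kcal/mol. For this class the count runs over 876 pairs, which draw on 582 reactions: a pair's difference changes by a median of 0.4 kcal/mol, against 7.4 kcal/mol for a reaction energy alone, both as sizes; in eight pairs out of ten the change is 0.9 kcal/mol or less; for the 763 pairs that can be ranked at B3LYP-D3(BJ)/def2-SVP, the ranking at B3LYP-D3(BJ)/def2-TZVP is the same in 738, reversed in none and too close to call in 25; this pair is one of the pairs counted for the class. Looking ahead to the next pair of this class, no correction is applied: the difference at B3LYP-D3(BJ)/def2-SVP is taken over at B3LYP-D3(BJ)/def2-TZVP, and eight times out of ten that misses by 0.9 kcal/mol or less; the lower member stays the lower in 738 of 763 pairs that can be ranked; a difference changes by 0.4 kcal/mol in the median, a reaction energy on its own shifts by 7.4 kcal/mol: at least twice as much; what is measured is the change of level, not the error of either level. In this pair the difference changes by 0.3 kcal/mol, within the rule's 0.9 kcal/mol; the hydroxymethyl member stays the lower member, at B3LYP-D3(BJ)/def2-SVP and at B3LYP-D3(BJ)/def2-TZVP.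

How often such an estimate holds was counted on some computed cases of the class; for further cases it may hold less often.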